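Both members share one skeleton, drawn for the methyl member as `[H]/N=[C:4](/C)[C:5](=C)[C:3](N)=[O:1]` and for the amino member as `[H]/N=[C:4](/N)[C:5](=C)[C:3](N)=[O:1]`. C4 is an imine carbon bonded to C5. C5 carries a terminal methylene group and the amide carbon C3, and C3 bears an amino group and the oxygen O1. In the step, written for the methyl member as `[H]/N=[C:4](/C)[C:5](=C)[C:3](N)=[O:1]>>[H]/N=[C:4](/C)[O:1][C:3](N)=[C:5]=C`, the C4-O1 bond forms and the C5-C4 bond breaks, and the four reacting atoms O1, C3, C5 and C4 make up a four-membered ring at the transition state. C4 moves from carbon to oxygen. The one group that varies sits on C4 itself, the atom that takes part in both the forming and the breaking bond.

The forecaster pictured a transition state with cation-like character on the migrating carbon and negative character on the fragment that it leaves. It reasoned that an amino group next to the imine nitrogen would spread this positive charge over two nitrogen atoms, while a methyl group would give only weak support. The forecaster thought that the amino group would also stabilise the product and so pull the transition state down. It reasoned that the reduced electrophilicity of the amino-bearing carbon toward the incoming oxygen would count for less than the support of charge. The amino member was therefore expected to cross with less effort, by a moderate margin.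

For the energies, barriers are counted from the minimum at the reactant end of the path; unless something else is named they are given in electronic energy, in the gas phase, at ωB97M-V/def2-TZVP//B3LYP-D3(BJ)/def2-SVP. The calculation gives the following difference: the barrier in electronic energy above the minimum at the reactant end of the path at ωB97M-V/def2-TZVP//B3LYP-D3(BJ)/def2-SVP in the gas phase of the amino member lies 5.7 kcal/mol above that of the methyl member. On which member crosses with less effort: the blind forecast that the amino member would have the lower barrier does not hold: the barrier in electronic energy above the minimum at the reactant end of the path at ωB97M-V/def2-TZVP//B3LYP-D3(BJ)/def2-SVP in the gas phase for the amino member, 80.8 kcal/mol, is higher than that for the methyl member, 75.1 kcal/mol. On the size of the gap: the blind forecast of 4.0 kcal/mol for the gap by which the amino member would lie below the other, both barriers taken in electronic energy above the minimum at the reactant end of the path at ωB97M-V/def2-TZVP//B3LYP-D3(BJ)/def2-SVP in the gas phase, came out 9.7 kcal/mol too large.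

The transition states are described bond by bond, and bond orders are Wiberg bond orders in the IAO basis, at B3LYP-D3(BJ)/def2-SVP. The bond to ask about at the start is the one that releases the substituted carbon: according to the calculation, the share of its change in bond order that C4-C5 has made at the transition state of the amino member, 74%, is larger than the share of its change in bond order that C5-C4 has made at the transition state of the methyl member, 67%. For the new bond to oxygen in the methyl member, C4-O1 has made 53% of its change in bond order at the transition state of the methyl member. In the amino member, C4-O1 has made 48% of its change in bond order at the transition state of the amino member, and at the transition state of the amino member, C4-C5 is further along than C4-O1. Averaged over the two bonds, the mean share of their change in bond order that the two forming and breaking bonds have made at the transition state of the methyl member, 60%, and that at the transition state of the amino member, 61%, are about the same. As to how evenly the bonds change, the synchronicity at the transition state of the methyl member, 0.88, is larger than that at the transition state of the amino member, 0.78. On the position along the path, the transition state of the methyl member is central, whereas the transition state of the amino member is late. For the end of the step, the calculation finds that the reaction energy in electronic energy between the minima at the two ends of the path at ωB97M-V/def2-TZVP//B3LYP-D3(BJ)/def2-SVP in the gas phase for the amino member, 42.8 kcal/mol, is higher than that for the methyl member, 40.1 kcal/mol. At this level, and counted from the reactant minimum, the forecaster's guess that the amino group would stabilise the product does not hold.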